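Methyl member: `C[CH:3]=[N+:1]=[N-:6].CS[C:9]#[C:2]C>>CS[C:9]1=[C:2](C)[C@@H:3](C)[N:1]=[N:6]1`. Dimethylcarbamoyl member: `CN(C)C(=O)[CH:3]=[N+:1]=[N-:6].CS[C:9]#[C:2]C>>CS[C:9]1=[C:2](C)[C@H:3](C(=O)N(C)C)[N:1]=[N:6]1`.

Taken from left to right as drawn, the one reaction is a 1,3-dipolar cycloaddition of a diazo compound to an alkyne and so is the other.

One change separates the two drawings: the group on C3, a methyl in the methyl member and a dimethylcarbamoyl in the dimethylcarbamoyl member, bonded there through its carbonyl carbon. Left-hand side, both members: the diazo compound, with C3 doubly bonded to N1 and N1 doubly bonded to N6, plus the alkyne, its triple bond C2-C9, with a methyl on C2 and a methylthio group on C9. Right-hand side, both members: a single molecule, a ring of five atoms, running C3, N1, N6, C9, C2. Two new bonds are in it: C3-C2 forms and N6-C9 forms. C3-N1 drops to a single bond. C2-C9 is triple on the left-hand side and double on the right-hand side. Gone too are the formal charges, plus on N1 and minus on N6. Position of the changed group, for my own later use: it stands directly on C3 on both sides, and C3 is an atom whose bonds change, the diazo carbon on the left, the ring carbon between N1 and C2 on the right.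

One definition serves both members: right-hand side less left-hand side, taken between the separate, relaxed molecules of the two sides; what is compared throughout is the electronic reaction energy at B3LYP-D3(BJ)/def2-SVP; two reaction energies within 1.0 kcal/mol of each other are too close to call; otherwise the more negative one is named as the lower; the same structures, those optimised in the gas phase, are used in both media. In the gas phase the reaction energy of the methyl member is -55.9 kcal/mol and that of the dimethylcarbamoyl member -50.2 kcal/mol, so that the methyl member lies 5.7 kcal/mol lower. In a conductor-like polarizable continuum model of acetonitrile, -56.5 kcal/mol is computed as the reaction energy of the methyl member, -48.4 kcal/mol as that of the dimethylcarbamoyl member, so that the methyl member lies 8.1 kcal/mol lower. The dimethylcarbamoyl member's reaction energy less the methyl member's equals the energy of an exchange on paper, in which the dimethylcarbamoyl member's reaction runs forwards and the methyl member's backwards. Between the gas phase and the conductor-like model of acetonitrile the shifts in reaction energy are -0.6 kcal/mol for the methyl member, +1.8 kcal/mol for the dimethylcarbamoyl member; the difference between the two changes by 2.4 kcal/mol, from +5.7 kcal/mol to +8.1 kcal/mol. Within the class (329 counted pairs from 315 reactions), signs aside, the median is 1.0 kcal/mol for a reaction energy's shift and 0.6 kcal/mol for a difference's change, and 1.6 kcal/mol bounds the change in eight pairs out of ten; a lower member is named in the gas phase in 261 pairs; in the conductor-like model of acetonitrile that member stays lower in 227, gives way in none, and the call is too close in 34; this pair is part of that count. On a further pair from this class, take the difference in the conductor-like model of acetonitrile to be its value in the gas phase: within 1.6 kcal/mol of that value eight times out of ten; of the 261 ranked pairs the ranking survives in 227; the 0.6 kcal/mol of a difference compares with 1.0 kcal/mol for a reaction energy on its own: larger, though not double; the accuracy of the continuum model is not what these counts test. In this pair the difference changes by 2.4 kcal/mol, outside the rule's 1.6 kcal/mol; the ranking is the same both times: the methyl member lies lower in the gas phase and in the conductor-like model of acetonitrile.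

How often such an estimate holds was counted on some computed cases of the class; for further cases it may hold less often.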